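In `CC(=O)/[CH:2]=[N+:8](\C)[CH2-:1]` the acetyl group sits on C2, and C2 is double-bonded to N8, the nitrogen that carries a methyl group and the formal positive charge. The other terminus, C1, is a methylene end with the formal negative charge. In `C1CC1[CH:7]=[CH2:5]` the cyclopropyl group sits on C7, and C7 is double-bonded to the unsubstituted C5. Two bonds form in every case, and the fork lies in how the termini pair with the alkene carbons. With the substituted carbons bonded, C2-C7 and C1-C5 form: `CC(=O)/[CH:2]=[N+:8](\C)[CH2-:1].C1CC1[CH:7]=[CH2:5]>>CC(=O)[C@@H:2]1[N:8](C)[CH2:1][CH2:5][C@H:7]1C1CC1`. With the substituted carbons apart, C2-C5 and C1-C7 form: `CC(=O)/[CH:2]=[N+:8](\C)[CH2-:1].C1CC1[CH:7]=[CH2:5]>>CC(=O)[C@@H:2]1[N:8](C)[CH2:1][C@@H:7](C2CC2)[CH2:5]1`. On each path the double bonds C7-C5 and C2-N8 drop to single bonds.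

Each pairing comes in two shapes of the transition state: endo, with the cyclopropyl group pointing to the side of the dipole's middle atom, and exo, with it pointing away from that side. Four paths result. The exo substituted carbons bonded path leads to `CC(=O)[C@H]1[C@H](C2CC2)CCN1C`, the endo substituted carbons apart path to `CC(=O)[C@@H]1C[C@H](C2CC2)CN1C`, the exo substituted carbons apart path to `CC(=O)[C@H]1C[C@H](C2CC2)CN1C`, and the endo substituted carbons bonded path to `CC(=O)[C@@H]1[C@H](C2CC2)CCN1C`. Each of these products holds a five-membered ring with one nitrogen.

The forecaster reasoned that the acetyl group would pull electron density along the dipole. It expected that C2 would pair best with the terminal carbon C5, where the alkene should have its largest lobe. The forecaster reasoned that the apart pairing would also keep the acetyl and cyclopropyl groups away from each other. The forecaster expected that both bonded paths would lie above both apart paths. Within the apart pair an endo shape should give some attractive contact, and the forecaster expected that endo would edge out exo. Within the bonded pair the forecaster expected the reverse, with endo as the worst contact of the four between the two groups.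

For the energies, unless the sentence names something else, read every energy as electronic energy at ωB97M-V/def2-TZVP on geometries from B3LYP-D3(BJ)/def2-SVP in the gas phase and every barrier as measured from the separated molecules. On the order of the four paths, the blind forecast that the barriers would rise in the order the endo substituted carbons apart path, the exo substituted carbons apart path, the exo substituted carbons bonded path and the endo substituted carbons bonded path stays open: the calculation does not settle it: in rising order of the barrier in electronic energy above the separated molecules at ωB97M-V/def2-TZVP//B3LYP-D3(BJ)/def2-SVP in the gas phase: the exo substituted carbons bonded path, 4.9 kcal/mol, and the exo substituted carbons apart path, 5.0 kcal/mol, and the endo substituted carbons bonded path, 5.2 kcal/mol, and the endo substituted carbons apart path, 5.5 kcal/mol, about the same.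

For the two exo paths, the barrier in electronic energy above the separated molecules at ωB97M-V/def2-TZVP//B3LYP-D3(BJ)/def2-SVP in the gas phase of the exo substituted carbons bonded path and that of the exo substituted carbons apart path lie 0.1 kcal/mol apart, which counts as about the same. The exo substituted carbons bonded path and the exo substituted carbons apart path lie too close to name a winner. Within the bonded pairing, the barrier in electronic energy above the separated molecules at ωB97M-V/def2-TZVP//B3LYP-D3(BJ)/def2-SVP in the gas phase of the exo substituted carbons bonded path and that of the endo substituted carbons bonded path lie 0.3 kcal/mol apart, which counts as about the same. The barrier in electronic energy above the separated molecules at ωB97M-V/def2-TZVP//B3LYP-D3(BJ)/def2-SVP in the gas phase of the endo substituted carbons apart path and that of the exo substituted carbons bonded path lie 0.6 kcal/mol apart, which counts as about the same. Across all four, the calculation comes to a range of 0.6 kcal/mol between the lowest and the highest value of the barrier in electronic energy above the separated molecules at ωB97M-V/def2-TZVP//B3LYP-D3(BJ)/def2-SVP in the gas phase in the series.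

The transition states come next, and the bond orders are of Wiberg's kind, in the IAO basis and the charges are IAO charges, at B3LYP-D3(BJ)/def2-SVP. How far have the new bonds come at each saddle point? For the two bonds of the exo bonded pairing, C2-C7 has covered 21% of the way to its product bond order at the transition state of the exo substituted carbons bonded path, and C1-C5 has covered 36% of the way to its product bond order. Turning to the endo apart pairing, C2-C5 has covered 27% of the way to its product bond order at the transition state of the endo substituted carbons apart path, and C1-C7 has covered 35% of the way to its product bond order. The exo apart pairing has this picture: C2-C5 has covered 26% of the way to its product bond order at the transition state of the exo substituted carbons apart path, and C1-C7 has covered 33% of the way to its product bond order. In the endo bonded pairing, C2-C7 has covered 23% of the way to its product bond order at the transition state of the endo substituted carbons bonded path, and C1-C5 has covered 36% of the way to its product bond order. The transition state is early in all four paths.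

What do the two alkene carbons carry at these points? The optimised structures have a charge of -0.30 e on C5 at the transition state of the exo substituted carbons bonded path beside a charge of -0.14 e on C7. Alongside these stand a charge of -0.31 e on C5 at the transition state of the endo substituted carbons apart path and a charge of -0.15 e on C7. Next come a charge of -0.31 e on C5 at the transition state of the exo substituted carbons apart path and a charge of -0.15 e on C7. The remaining pair is a charge of -0.31 e on C5 at the transition state of the endo substituted carbons bonded path and a charge of -0.14 e on C7.

Now the products. Ring closure comes out as a reaction energy of -60.7 kcal/mol in electronic energy between the separate, relaxed molecules of the two sides at ωB97M-V/def2-TZVP//B3LYP-D3(BJ)/def2-SVP in the gas phase on the exo substituted carbons bonded path. Its neighbour in the list of products has a reaction energy of -60.0 kcal/mol in electronic energy between the separate, relaxed molecules of the two sides at ωB97M-V/def2-TZVP//B3LYP-D3(BJ)/def2-SVP in the gas phase on the endo substituted carbons apart path. Next comes a reaction energy of -60.5 kcal/mol in electronic energy between the separate, relaxed molecules of the two sides at ωB97M-V/def2-TZVP//B3LYP-D3(BJ)/def2-SVP in the gas phase on the exo substituted carbons apart path. The fourth product shows a reaction energy of -59.1 kcal/mol in electronic energy between the separate, relaxed molecules of the two sides at ωB97M-V/def2-TZVP//B3LYP-D3(BJ)/def2-SVP in the gas phase on the endo substituted carbons bonded path.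

The same four transition states can also be read at the level used for the geometries. Here the calculation has a barrier on the exo substituted carbons bonded path of 0.7 kcal/mol in electronic energy above the separated molecules at B3LYP-D3(BJ)/def2-SVP in the gas phase. Alongside it comes a barrier on the endo substituted carbons apart path of 2.2 kcal/mol in electronic energy above the separated molecules at B3LYP-D3(BJ)/def2-SVP in the gas phase. Then stands a barrier on the exo substituted carbons apart path of 2.0 kcal/mol in electronic energy above the separated molecules at B3LYP-D3(BJ)/def2-SVP in the gas phase. The fourth is a barrier on the endo substituted carbons bonded path of 1.2 kcal/mol in electronic energy above the separated molecules at B3LYP-D3(BJ)/def2-SVP in the gas phase.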